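Picture what the forecaster had to work with: two drawn molecules, the list of bonds that change, and the method that was going to be applied. What was hidden? Every energy, every distance, every bond order. Let us look at the same drawings. The reaction is `CO[c:9]1[cH:6][cH:2]o[cH:3]1.C[N:7]=[O:5]>>CO[C:9]1=[CH:6][C@@H:2]2O[C@H:3]1[N:7](C)[O:5]2`, and partner A is `CO[c:9]1[cH:6][cH:2]o[cH:3]1`, which bears C2, C3, C6 and C9, and partner B is `C[N:7]=[O:5]`, which bears O5 and N7. Partner A is a five-membered ring holding one oxygen, with a methoxy group on C9. C3 and C2 are the two ring carbons joined to the ring oxygen, and C3 is the one next to C9. Partner B has a methyl group on N7. In the product C3-N7 is a new bond and C2-O5 is a new bond. The old ring oxygen now bridges C2 and C3. The reacting atoms form a ring of six atoms at the saddle point, and the path treated here is the exo one.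

How did the reasoning go from there? The forecaster reasoned that the methoxy group would push electron density into the ring. It reasoned that C3 should therefore be the carbon readiest to attack. The forecaster thought of N7 as the electron-seeking end of partner B. So C3-N7 was expected to be the shorter of the two new contacts at the saddle point, and C2-O5 was expected to be the longer one. For the barrier, the forecaster argued that the ring would have to give up its special stabilisation, which should cost energy. It reasoned that a very reactive nitroso partner and a flow of charge between the partners should bring that cost down again. The forecaster judged that the adduct would be only moderately stabilised. With one bond developed and the other still open, it reasoned that the saddle point should be central.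

Now to the calculation, starting with geometry. How close has N7 come to C3? The optimised saddle point has a C3-N7 distance of 1.75 Å at the transition state, against a C3-N7 distance of 1.48 Å at the product end of the path. On this contact, the blind forecast of 2.05 Å for C3-N7 at the transition state was 0.30 Å too long. And the other end of partner B? There the structure shows a C2-O5 distance of 2.32 Å, while the adduct has a C2-O5 distance of 1.44 Å at the product end of the path. The blind forecast of 2.30 Å for C2-O5 at the transition state was 0.02 Å too short, which counts as a hit.

Distances are one yardstick; bond orders are another. A word on terms: by bond order is meant the Wiberg bond order in the IAO basis, by charge the IAO charge. In these terms the bond order of C2-O5 at the transition state, 0.28, is smaller than that of C3-N7, 0.63. Counted as progress, C3-N7 stands at 65% of its change in bond order at the transition state, and C2-O5 stands at 30% of its change in bond order. You can also follow the electrons between the two molecules: partner A has given up 0.33 e of charge at the transition state. O5 shows where some of that goes, since the computed values are O5 with a charge of -0.25 e at the reactant end of the path and O5 with a charge of -0.43 e at the transition state.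

What does it cost to get there? You need the convention before any energy: barriers are counted from the separated molecules; unless something else is named they are given in electronic energy, in the gas phase, at B3LYP-D3(BJ)/def2-SVP. Split the climb into bending each molecule into its saddle-point shape and letting the bent molecules interact, and the 21.8 kcal/mol of electronic energy to distort partner A, the 6.5 kcal/mol of electronic energy to distort partner B and the electronic interaction energy of -16.2 kcal/mol between them add up to the barrier of 12.1 kcal/mol in electronic energy above the separated molecules at B3LYP-D3(BJ)/def2-SVP in the gas phase. As to the height of that climb, the blind forecast of 13.0 kcal/mol for the barrier in electronic energy above the separated molecules at B3LYP-D3(BJ)/def2-SVP in the gas phase was 0.9 kcal/mol too high, which counts as a hit.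

One question is left: where along the way from reactants to adduct does the saddle point stand? By the computed bond orders, the two forming bonds have made 47% of their change in bond order on average at the transition state. On its position, the blind forecast that the transition state would be central holds: the saddle point is central.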